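Which groups sit on the reacting atoms? The reaction is drawn as `[H]/N=C\[CH:8]([OH:3])[C:6](O)=[O:2]>>[H]/N=C\[C:8](=[O:3])[CH:6](O)[OH:2]`, and in the reactant C8 bears a hydrogen, H8, and a hydroxyl group made up of oxygen O3 and hydrogen H3, while its neighbour C6 is the carbon of a carboxylic acid group.

Sorted by what happens to the bonds, this step stands with steps that start from one molecule, from two public data sets, recomputed at one level, in which likewise a carbon-hydrogen bond forms, a hydrogen-oxygen bond forms, a carbon-hydrogen bond breaks, a hydrogen-oxygen bond breaks, a carbon-oxygen single bond becomes a double bond and a carbon-oxygen double bond becomes a single bond.

Of a structure only the changing bonds, and which of them have an atom in common, decide on membership; 10 non-hydrogen atoms is the largest member's size.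

What else stands at these two carbons? C8 is also bonded to the carbon of an imine group, and that carbon carries one hydrogen and is double-bonded to a nitrogen with a hydrogen of its own. C6 holds the doubly bonded oxygen O2 and a hydroxyl group that has no label.

Which bonds change? The two hydrogens H8 and H3 each change their partner atom. C8-H8 breaks and C6-H8 forms; O3-H3 breaks and O2-H3 forms. C8-O3 rises to a double bond, and C6-O2 drops to a single bond.

What do the reacting atoms make at the saddle point? There C6, H8, C8, O3, H3 and O2 form a ring of six atoms.

What is new in the product? C8 is now a ketone carbon, double-bonded to O3 and flanked by the imine carbon and C6. C6 now bears the former H8, a hydroxyl group made up of O2 and the former H3, and the unlabelled hydroxyl group.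

Both barriers count from the minimum at the reactant end of the path, at B3LYP-D3(BJ)/def2-SVP, with geometries and harmonic frequencies of that level, as an ideal gas at 298.15 K and 1 atm; in this class one molecule passes through the saddle point. Three terms lead from the electronic barrier to the free energy of activation: zero-point energy, thermal enthalpy, and minus the temperature times the entropy, each as a change. In free energy the barrier of this step reads 52.1 kcal/mol, in electronic energy 55.7 kcal/mol: they differ by the correction, -3.6 kcal/mol. Counted over 76 of the class's steps, the correction has a median of -3.2 kcal/mol; the middle four fifths reach from -4.3 kcal/mol to -2.5 kcal/mol; the step told here lies inside that range. With 3.2 kcal/mol taken off, the electronic barrier met the barrier in free energy within 1.1 kcal/mol in at least four of five counted steps; the same serves for a further step of the class. For this step the median correction gives 52.5 kcal/mol, the computed barrier 52.1 kcal/mol: a gap of 0.4 kcal/mol, inside the margin.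

How often such an estimate holds was counted on some computed cases of the class; for further cases it may hold less often.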